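`[CH2:4]=[S+:6][O-:7].C[C:2]#[C:8]c1cc(F)cc(F)c1`

At the reacting atoms, the alkyne carries a methyl group on C2 and, on C8, a phenyl ring with a fluorine atom at each of its two meta positions, while the other partner has a methylene carbon C4 double-bonded to sulfur S6, which also bears oxygen O7: `[CH2:4]=[S+:6][O-:7].C[C:2]#[C:8]c1cc(F)cc(F)c1>>C[C:2]1=[C:8](c2cc(F)cc(F)c2)[O:7][S:6][CH2:4]1`. The step drawn here, read from left to right, is a 1,3-dipolar cycloaddition of a sulfine (a thiocarbonyl oxide) to an alkyne. In the sulfine, S6 carries a formal positive charge and O7 a formal negative charge. C2 and C8 are the two carbons of the triple bond, and neither bears a hydrogen. Two bonds form: C4-C2 joins the methylene carbon to the methyl-bearing alkyne carbon, and O7-C8 joins the oxygen to the aryl-bearing alkyne carbon. C4-S6 drops to a single bond, and C2-C8, a triple bond in the alkyne, is a double bond in the product. The product is a neutral five-membered ring in which sulfur and oxygen are directly bonded. Counted from the complex of the two partners: electronic energies, gas phase, geometries from B3LYP-D3(BJ)/def2-SVP throughout. From B3LYP-D3(BJ)/def2-SVP to B3LYP-D3(BJ)/def2-TZVP this step's barrier goes from 20.1 kcal/mol to 23.0 kcal/mol: by +2.9 kcal/mol. For that change the class's median is +4.8 kcal/mol over 50 steps computed alike; eight of ten lie between +3.8 kcal/mol and +5.7 kcal/mol; this step lies under the lower end of that span. What carries over to a next step computed alike is the barrier at B3LYP-D3(BJ)/def2-SVP plus the class's median, with an allowance of 1.0 kcal/mol, as an estimate of the barrier at B3LYP-D3(BJ)/def2-TZVP: eight of ten or more of the counted steps lay inside. With nothing added this step's barrier at B3LYP-D3(BJ)/def2-SVP lies 2.9 kcal/mol from the one at B3LYP-D3(BJ)/def2-TZVP; the class's median brings it to 24.9 kcal/mol, which is 1.9 kcal/mol off: outside the allowance. This step is itself among the 50 steps counted.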